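Let us begin, as always, with what is drawn. You have two molecules: `[CH:8]#[N+:1][CH2-:7]` and `CS[C:3](C)=[CH2:5]`. In the smaller one, three heavy atoms stand in a row. N1 is in the middle and carries the formal positive charge. C8 on one side bears a single hydrogen. C7 on the other side is a methylene end with the formal negative charge. Now turn to the alkene. C3 carries two groups, a methyl group and a methylthio group, while C5 is a plain methylene end with nothing on it but hydrogen.

What comes out? The product is `CS[C@@:3]1(C)[CH:8]=[N:1][CH2:7][CH2:5]1`, a five-membered ring. Read the labels around it and you see which atoms have met. C8-C3 forms, and C7-C5 forms. These two new bonds tie the ends of the three-atom partner to the two carbons of the alkene. C3-C5 drops to a single bond, and C8-N1 drops from a triple to a double bond. C3 ends up with four different neighbours, so it is a stereocentre in the product.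

That leaves you with three questions. Do the two new bonds change together or one after the other? Where on the path does the transition state lie? And how high is the barrier?

You need two conventions to follow the path. For the energies: unless something else is named, an energy here is an electronic energy at B3LYP-D3(BJ)/def2-SVP in the gas phase, and a barrier is counted from the complex of the two partners. For the bonding: the bond orders are of Wiberg's kind, in the IAO basis and the charges are IAO charges.

Now walk along from the reactant end, and keep your eyes on the two gaps, the one between C8 and C3 and the one between C7 and C5. On the way up, at 25% of the stretch of the path in which the bonds change the electronic energy at B3LYP-D3(BJ)/def2-SVP in the gas phase is 10.9 kcal/mol above the complex of the two partners, with C8-C3 at 2.51 Å (bond order 0.15), C7-C5 at 2.54 Å (0.17). Set the two lengths side by side, and then the two bond orders.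

Where is the top? In the calculation, the transition state lies at 34% of the stretch of the path in which the bonds change. How high is it? The path's own summit corresponds to a barrier of 11.6 kcal/mol in electronic energy above the complex of the two partners at B3LYP-D3(BJ)/def2-SVP in the gas phase. A second energy evaluation on the same geometries yields a barrier of 12.7 kcal/mol in electronic energy above the complex of the two partners at ωB97M-V/def2-TZVP//B3LYP-D3(BJ)/def2-SVP in the gas phase.

Go on past the summit toward the ring, and look at the same two contacts again. What do the carbon pairs look like there, and where does the energy stand? On the product side, at 74% of the stretch of the path in which the bonds change the electronic energy at B3LYP-D3(BJ)/def2-SVP in the gas phase is 16.3 kcal/mol below the complex of the two partners, with C8-C3 at 1.97 Å (bond order 0.73), C7-C5 at 1.97 Å (0.82). Once more, compare the pair of lengths and the pair of bond orders for yourself.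

One question is still open, the one about sequence. One carbon of the alkene bears two groups and the other bears none. Does one of the new bonds run in front of the other? Over the whole course the calculation finds that along the path C7-C5 and C8-C3 change together.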